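How far have the two new bonds come when this pair of molecules reaches its transition state, and how high does that point lie? The step as drawn is `C/[CH:3]=[N+:4]1\CCC(=O)[N-:2]1.C[N:7]=[CH2:1]>>C[C@H:3]1[N:4]2CCC(=O)[N:2]2[CH2:1][N:7]1C`.

As drawn, from left to right, this step is a 1,3-dipolar cycloaddition of an azomethine imine to an imine. Partner A is `C/[CH:3]=[N+:4]1\CCC(=O)[N-:2]1`, which bears N2, C3 and N4, and partner B is `[CH2:1]=[N:7]C`, which bears C1 and N7. In partner A a five-membered ring holds N2 and N4 side by side; N4 bears the positive formal charge, N2 bears the negative one and a carbonyl group, and C3, double-bonded to N4, carries a methyl group. In partner B, N7 carries a methyl group and C1 is a methylene end. Two bonds form, C3-N7 and N2-C1, so a new ring closes, while C3-N4 and N7-C1 each drop to a single bond. Does the path stop at an intermediate on the way? The path runs in one stage.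

The saddle point has a single imaginary frequency of 387i cm-1 and lengths of 1.97 Å for C3-N7 and 2.17 Å for N2-C1 at the transition state. Which of the new bonds has come further? The bond orders are of Wiberg's kind, in the IAO basis and the charges are IAO charges, at B3LYP-D3(BJ)/def2-SVP. The forming bonds show a C3-N7 bond order of 0.44 at the transition state and an N2-C1 bond order of 0.33. Alongside them stand a C3-N4 bond order of 1.34 and an N7-C1 bond order of 1.56. On average the two forming bonds stand at 37% of their change in bond order, and the transition state is early.

Which partner gives electrons? Among the frontier orbitals, the gap from the HOMO of partner A to the LUMO of partner B at B3LYP-D3(BJ)/def2-SVP, 5.6 eV, and the gap from the HOMO of partner B to the LUMO of partner A at B3LYP-D3(BJ)/def2-SVP, 5.5 eV, are about the same. The saddle point holds a net charge of -0.02 e on partner A at the transition state and a net charge of 0.02 e on partner B at the transition state.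

What does it cost to bend each partner into shape? The setting, unless another is named: electronic energy, ωB97M-V/def2-TZVP//B3LYP-D3(BJ)/def2-SVP, the gas phase, with a barrier measured from the separated molecules. In the calculation, the electronic distortion energy of partner B at B3LYP-D3(BJ)/def2-SVP in the gas phase, 5.0 kcal/mol, is smaller than that of partner A, 15.1 kcal/mol. Set against this cost is an electronic interaction energy of -18.6 kcal/mol between the two distorted partners at the transition state at B3LYP-D3(BJ)/def2-SVP in the gas phase.

How high is the barrier? The calculation gives a 4.8 kcal/mol barrier above the separated molecules, in electronic energy at ωB97M-V/def2-TZVP//B3LYP-D3(BJ)/def2-SVP in the gas phase. Where does the step end? The optimised structures on the two sides give a reaction energy of -35.7 kcal/mol between the separate, relaxed molecules of the two sides, in electronic energy at ωB97M-V/def2-TZVP//B3LYP-D3(BJ)/def2-SVP in the gas phase.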